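The reaction as drawn, `[Cl:6][C:2][Cl:9].C[Si](C)(C)C[C:8]#[C:1]C(F)(F)F>>C[Si](C)(C)C[C:8]1=[C:1](C(F)(F)F)[C:2]1([Cl:6])[Cl:9]`, places a trifluoromethyl group on C1 and a (trimethylsilyl)methyl group on C8, the two carbons of the alkyne, while the carbene carbon C2 carries the chlorine atoms Cl6 and Cl9. C2-C8 and C2-C1 are the two bonds that form, and C8, C1 and C2 end up in one ring, `C[Si](C)(C)C[C:8]1=[C:1](C(F)(F)F)[C:2]1([Cl:6])[Cl:9]`. C8-C1 is drawn triple in the alkyne and double in the product.

The second case, `CC[C:8]#[C:1]C(F)(F)F`, differs in one group: ethyl stands on C8 in place of (trimethylsilyl)methyl. C8 is an atom that gains a bond, and both groups are attached to it through a methylene carbon. The variation itself sits beyond that methylene, two bonds away from C8, where one member has a trimethylsilyl group and the other a methyl group. The trifluoromethyl group on C1 and the carbene are common to both.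

What does a change at that position do to the barrier? Does the bond at the substituted carbon respond at the transition state, or the bond at the carbon bearing the trifluoromethyl group? Does the step end at a different energy?

Energies are given in electronic energy at ωB97M-V/def2-TZVP//B3LYP-D3(BJ)/def2-SVP in the gas phase and a barrier is counted from the complex of the two partners, unless something else is named. The ethyl case has a barrier for the ethyl member of 8.3 kcal/mol in electronic energy above the complex of the two partners at ωB97M-V/def2-TZVP//B3LYP-D3(BJ)/def2-SVP in the gas phase. Its counterpart has a barrier for the (trimethylsilyl)methyl member of 9.3 kcal/mol in electronic energy above the complex of the two partners at ωB97M-V/def2-TZVP//B3LYP-D3(BJ)/def2-SVP in the gas phase. Set side by side, the barrier in electronic energy above the complex of the two partners at ωB97M-V/def2-TZVP//B3LYP-D3(BJ)/def2-SVP in the gas phase of the (trimethylsilyl)methyl member lies 1.1 kcal/mol above that of the ethyl member.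

The transition states come next, and the bond to ask about is C2-C8, on the carbon that carries the changed group. Bond orders are Wiberg bond orders in the IAO basis, at B3LYP-D3(BJ)/def2-SVP. The two members are about the same in the C2-C8 distance, the mean share of their change in bond order that the two forming bonds have made and the synchronicity, all at the transition state.

How do the two new bonds stand against each other inside each member? C2-C8 at the transition state of the ethyl member, 2.13 Å, is shorter than C2-C1, 2.61 Å, and C2-C1 at the transition state of the (trimethylsilyl)methyl member, 2.57 Å, is longer than C2-C8, 2.12 Å. Across the pair, the bond to compare is then C2-C1, on the carbon with the trifluoromethyl group. C2-C1 at the transition state of the ethyl member, 2.61 Å, is longer than that bond at the transition state of the (trimethylsilyl)methyl member, 2.57 Å. As for the place of the saddle point on the path, the transition state is early in both members.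

At the end of the step, the reaction energy in electronic energy between the minima at the two ends of the path at ωB97M-V/def2-TZVP//B3LYP-D3(BJ)/def2-SVP in the gas phase for the ethyl member, -63.0 kcal/mol, and that for the (trimethylsilyl)methyl member, -63.4 kcal/mol, are about the same.

The energies from the geometry optimisation supply a second pair of barriers for the reader to set beside the first. One is a barrier for the ethyl member of 4.3 kcal/mol in electronic energy above the complex of the two partners at B3LYP-D3(BJ)/def2-SVP in the gas phase. The other is a barrier for the (trimethylsilyl)methyl member of 4.4 kcal/mol in electronic energy above the complex of the two partners at B3LYP-D3(BJ)/def2-SVP in the gas phase.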